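The forecaster could see the two drawn molecules, the product, and which bonds change. It could see no energy, no distance and no bond order. Partner A is `CC(=O)[C:2]#[N+:6][O-:1]`, which bears O1, C2 and N6, and partner B is `[CH2:4]=[CH:3]C(=O)N(C)C`, which bears C3 and C4. In partner A an acetyl group sits on C2, which is triply bonded to N6, and N6 carries O1. In partner B the dimethylamide group sits on C3, and C4 is the methylene end of the double bond. The product `CC(=O)[C:2]1=[N:6][O:1][CH2:4][C@H:3]1C(=O)N(C)C` is a ring of five atoms. C2-C3 forms and O1-C4 forms, and nothing is marked as breaking.

How high would the barrier be? The forecaster reasoned that the acetyl group makes partner A poor in electrons and that the dimethylamide group does the same for partner B. It reasoned that two such partners would pair less well than a pair of opposite polarity. The forecaster thought that joining the amide-bearing carbon to the carbon end of partner A should cost a further penalty, so the barrier was expected to lie somewhat above the range for additions to simple alkenes.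

How long would the two new bonds be at the saddle point? The forecaster expected both to be still long and of similar length. It reasoned that the carbon-carbon contact joins two carbons that each bear a carbonyl group and should therefore be slightly the longer of the two.

Where on the path would the saddle point sit? The forecaster argued that a step in which nothing breaks should release much energy, which would speak for an early saddle point. Its committed guess was nevertheless a central one.

Now the geometry. The reacting atoms close a ring of five atoms at the saddle point, and the vibrational analysis there has a single imaginary frequency of 369i cm-1. For the carbon-carbon contact the optimised structure has a C2-C3 distance of 2.24 Å at the transition state, against a C2-C3 distance of 1.52 Å at the product end of the path. The blind forecast of 2.22 Å for C2-C3 at the transition state is 0.02 Å shorter than the calculated value and counts as a hit.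

The oxygen end is the next question. Here the calculation finds an O1-C4 distance of 2.35 Å, and the finished ring has an O1-C4 distance of 1.46 Å at the product end of the path. On this second distance, the blind forecast of 2.20 Å for O1-C4 at the transition state is 0.15 Å shorter than the calculated value and counts as a hit. The guess that the carbon-carbon contact would be slightly the longer does not hold, however: at the saddle point it is the shorter.

What does the climb cost? A convention comes before the number: unless something else is named, an energy here is an electronic energy at ωB97M-V/def2-TZVP on geometries from B3LYP-D3(BJ)/def2-SVP in the gas phase, and a barrier is counted from the separated molecules. The saddle point stands at a barrier in electronic energy above the separated molecules at ωB97M-V/def2-TZVP//B3LYP-D3(BJ)/def2-SVP in the gas phase that comes to 6.8 kcal/mol. The blind forecast of 13.0 kcal/mol for the barrier in electronic energy above the separated molecules at ωB97M-V/def2-TZVP//B3LYP-D3(BJ)/def2-SVP in the gas phase lies 6.2 kcal/mol over the calculated value.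

The other side of the path is a -54.7 kcal/mol reaction energy in electronic energy between the separate, relaxed molecules of the two sides at ωB97M-V/def2-TZVP//B3LYP-D3(BJ)/def2-SVP in the gas phase.

How far have the bonds come at the saddle point? One definition is needed: by bond order is meant the Wiberg bond order in the IAO basis, by charge the IAO charge, at B3LYP-D3(BJ)/def2-SVP. The two new contacts show a C2-C3 bond order of 0.26 at the transition state and an O1-C4 bond order of 0.21. Among the bonds already present, the computed structure has a C2-N6 bond order of 2.05, a C3-C4 bond order of 1.65 and an N6-O1 bond order of 1.47. On average the two forming bonds stand at 25% of their change in bond order. As to the place of the saddle point on the path, the blind forecast that the transition state would be central does not hold: this is an early transition state.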